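`O=[S:10]1(=O)[CH2:3][CH:7]=[CH:9][CH:2]=[C:4](c2c(F)c(F)c(F)c(F)c2F)[CH2:8]1>>O=[S:10]=O.Fc1c(F)c(F)c([C:4](/[CH:2]=[CH:9]\[CH:7]=[CH2:3])=[CH2:8])c(F)c1F`

`CO[C:4]1=[CH:2][CH:9]=[CH:7][CH2:3][S:10](=O)(=O)[CH2:8]1>>CO[C:4](/[CH:2]=[CH:9]\[CH:7]=[CH2:3])=[CH2:8].O=[S:10]=O`

The pair shown is made of two reactions of a single class: from left to right as drawn, a cheletropic loss of sulfur dioxide from a 2,7-dihydrothiepine 1,1-dioxide to a hexa-1,3,5-triene whose middle double bond is cis along the chain each time.

Both reactions share one skeleton. The left-hand side is a single seven-membered ring of S10 and six carbons, running S10, C3, C7, C9, C2, C4, C8 and closing back onto S10, with C3 and C8 as its two methylene carbons and with two oxygens on S10. The right-hand side is two separate molecules: sulfur dioxide, which holds S10, and an open chain of the six carbons in the order C3, C7, C9, C2, C4, C8. Two bonds break, C3-S10 and C8-S10, and the chain ends C3 and C8 carry no sulfur on the right-hand side. Within the chain, C3-C7, C9-C2 and C4-C8 each rise to a double bond, while C7-C9 and C2-C4 each drop to a single bond. The one group that is changed stands on C4: the pentafluorophenyl member has a pentafluorophenyl ring there, bound through a ring carbon, and the methoxy member has a methoxy group, bound through its oxygen. On both sides of each reaction the group is attached to C4, an atom whose bonds C2-C4 and C4-C8 change. That position is next to C8, the carbon of the broken C8-S10 bond, and C2, C9 and C7 lie between C4 and C3.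

At neither level is a structure relaxed again: reactants and products stand as optimised at B3LYP-D3(BJ)/def2-SVP; a reaction energy is, for both members, the difference between the separate, relaxed molecules of the two sides, left-hand side subtracted from right-hand side; only the level changes; the reaction energies stay electronic and in the gas phase; a difference of 1.0 kcal/mol or less is too close to call; above that, the lower reaction energy is the more negative or less positive one. The reaction energies at B3LYP-D3(BJ)/def2-SVP are 15.0 kcal/mol (the pentafluorophenyl member) and 12.8 kcal/mol (the methoxy member); the two differ by 2.2 kcal/mol, with the methoxy member the lower. At ωB97M-V/def2-TZVP, 22.1 kcal/mol is computed as the reaction energy of the pentafluorophenyl member, 21.4 kcal/mol as that of the methoxy member; neither is named as the lower, since 0.7 kcal/mol is too close to call. On paper, the methoxy member's reaction forwards and the pentafluorophenyl member's backwards add up to an exchange, whose energy is the methoxy member's reaction energy less the pentafluorophenyl member's. The shifts from B3LYP-D3(BJ)/def2-SVP to ωB97M-V/def2-TZVP are +7.1 kcal/mol (the pentafluorophenyl member) and +8.6 kcal/mol (the methoxy member): the difference goes from -2.2 kcal/mol to -0.7 kcal/mol, a change of 1.5 kcal/mol. From 92 reactions of this class 128 pairs were formed and counted: this change of level shifts a reaction energy by 7.9 kcal/mol and the difference within a pair by 0.5 kcal/mol, median sizes; in eight pairs out of ten the difference changes by at most 1.0 kcal/mol; for the 82 pairs that can be ranked at B3LYP-D3(BJ)/def2-SVP, the ranking at ωB97M-V/def2-TZVP is the same in 66, reversed in none and too close to call in 16; this pair is part of that count. On a further pair from this class, take the difference as it stands at B3LYP-D3(BJ)/def2-SVP and use that value at ωB97M-V/def2-TZVP: eight pairs out of ten stay within 1.0 kcal/mol; in 66 of the 82 ranked pairs the lower member stays the same; the 0.5 kcal/mol of a difference compares with 7.9 kcal/mol for a reaction energy on its own: at least double; agreement between the two settings is counted; the accuracy of either level is a separate matter. This pair's own difference changes by 1.5 kcal/mol between the two settings, outside the rule's 1.0 kcal/mol; and a ranking is possible at B3LYP-D3(BJ)/def2-SVP (the methoxy member lower) but not at ωB97M-V/def2-TZVP.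

How often such an estimate holds was counted on some computed cases of the class; for further cases it may hold less often.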